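`CCC(=O)C[N:5](C)C.C[CH2:9][Cl:2]`

I look at the drawing first. N5 carries two methyl groups and one methylene. That methylene is bonded to a ketone carbonyl carbon, and the carbonyl carbon also bears an ethyl group. C9 carries a methyl group, two hydrogens and Cl2, so C9 is a primary carbon. Here is the step: `CCC(=O)C[N:5](C)C.C[CH2:9][Cl:2]>>CCC(=O)C[N+:5](C)(C)[CH2:9]C.[Cl-:2]`. N5-C9 forms. C9-Cl2 breaks. The left side is neutral. The right side has a positive charge on N5 and a free chloride anion. I commit to that picture.

The step drawn here, read from left to right, is a Menshutkin reaction (an amine with an alkyl halide).

What would someone see who had only these structures? The forecaster expected the carbonyl to draw electron density away from N5 and to weaken it as a nucleophile. It reasoned that chloride would be a modest leaving group and that breaking C9-Cl2 would take a real share of the barrier. The forecaster concluded that the weakened nitrogen should push the barrier upward. On the energy of the whole step, the forecaster expected neutral molecules to become separated ions. The forecaster reasoned that the medium would stabilise both ions and that this would tip the balance downhill. It thought a strong new nitrogen-carbon bond in place of the carbon-chlorine bond would help, but it expected the carbonyl to trim the gain.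

Now I want numbers. Before any of them I fix the convention. The level is ωB97M-V/def2-TZVP//B3LYP-D3(BJ)/ma-def2-SVP (with p functions on hydrogen) in a conductor-like polarizable continuum model of acetonitrile and the energies are given in electronic energy, unless something else is named; a barrier is counted from the separated molecules; the geometries were optimised in that medium too.

How high is the climb? I start with the bare figure. The calculation gives a barrier of 17.6 kcal/mol in electronic energy above the separated molecules at ωB97M-V/def2-TZVP//B3LYP-D3(BJ)/ma-def2-SVP (with p functions on hydrogen) in a conductor-like polarizable continuum model of acetonitrile. Concerning the climb, the blind forecast of 26.0 kcal/mol for the barrier in electronic energy above the separated molecules at ωB97M-V/def2-TZVP//B3LYP-D3(BJ)/ma-def2-SVP (with p functions on hydrogen) in a conductor-like polarizable continuum model of acetonitrile came out 8.4 kcal/mol too high.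

That is one way of quoting this saddle point. I go on through the kinds of energy, one at a time. Zero-point energy comes first, and I note a barrier of 18.5 kcal/mol in electronic energy with zero-point energy above the separated molecules at ωB97M-V/def2-TZVP//B3LYP-D3(BJ)/ma-def2-SVP (with p functions on hydrogen) in a conductor-like polarizable continuum model of acetonitrile. Enthalpy is next, with a barrier of 18.7 kcal/mol in enthalpy above the separated molecules at ωB97M-V/def2-TZVP//B3LYP-D3(BJ)/ma-def2-SVP (with p functions on hydrogen) in a conductor-like polarizable continuum model of acetonitrile. Then comes free energy, and here I write down a barrier of 29.6 kcal/mol in free energy (harmonic, 1 atm) above the separated molecules at ωB97M-V/def2-TZVP//B3LYP-D3(BJ)/ma-def2-SVP (with p functions on hydrogen) in a conductor-like polarizable continuum model of acetonitrile.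

In the treatment after Grimme, each vibration's entropy lies between that of a harmonic oscillator and that of a free rotor, the softer vibrations sitting closer to the rotor, while zero-point energy and enthalpy stay harmonic. With that treatment I have a barrier of 30.6 kcal/mol in free energy (low modes after Grimme, 1 atm) above the separated molecules at ωB97M-V/def2-TZVP//B3LYP-D3(BJ)/ma-def2-SVP (with p functions on hydrogen) in a conductor-like polarizable continuum model of acetonitrile.

The standard state is the last choice of this kind. Staying harmonic, I get a barrier of 27.7 kcal/mol in free energy (harmonic, 1 M) above the separated molecules at ωB97M-V/def2-TZVP//B3LYP-D3(BJ)/ma-def2-SVP (with p functions on hydrogen) in a conductor-like polarizable continuum model of acetonitrile. With the low modes after Grimme as well, I arrive at a barrier of 28.7 kcal/mol in free energy (low modes after Grimme, 1 M) above the separated molecules at ωB97M-V/def2-TZVP//B3LYP-D3(BJ)/ma-def2-SVP (with p functions on hydrogen) in a conductor-like polarizable continuum model of acetonitrile.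

Next I hold the structures still and change the method. Keeping the structures of the saddle point and of the minima on both sides as B3LYP-D3(BJ)/ma-def2-SVP (with p functions on hydrogen) gave them, the barrier in electronic energy above the separated molecules in a conductor-like polarizable continuum model of acetonitrile is 9.8 kcal/mol at B3LYP-D3(BJ)/ma-def2-SVP (with p functions on hydrogen), 12.5 kcal/mol at B3LYP-D3(BJ)/def2-TZVP, 16.3 kcal/mol at PBE0-D3(BJ)/def2-TZVP and 17.6 kcal/mol at ωB97M-V/def2-TZVP.

Last I turn to the medium. First, going from the gas phase to a conductor-like polarizable continuum model of dichloromethane at B3LYP-D3(BJ)/ma-def2-SVP (with p functions on hydrogen), both on the geometries optimised in a conductor-like polarizable continuum model of acetonitrile, in electronic energy, lowers the barrier, counted from the separated molecules, by 8.1 kcal/mol. Next, going from the gas phase to a conductor-like polarizable continuum model of acetonitrile at B3LYP-D3(BJ)/ma-def2-SVP (with p functions on hydrogen), both on the geometries optimised in a conductor-like polarizable continuum model of acetonitrile, in electronic energy, lowers the barrier, counted from the separated molecules, by 9.2 kcal/mol. Finally, going from the gas phase to a conductor-like polarizable continuum model of water at B3LYP-D3(BJ)/ma-def2-SVP (with p functions on hydrogen), both on the geometries optimised in a conductor-like polarizable continuum model of acetonitrile, in electronic energy, lowers the barrier, counted from the separated molecules, by 9.4 kcal/mol.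

Where does the step lead? I look at the far side of the saddle point. I find a reaction energy of -24.9 kcal/mol in electronic energy between the minima at the two ends of the path at B3LYP-D3(BJ)/ma-def2-SVP (with p functions on hydrogen) in a conductor-like polarizable continuum model of acetonitrile. I also get a reaction energy of -21.0 kcal/mol in electronic energy between the minima at the two ends of the path at ωB97M-V/def2-TZVP//B3LYP-D3(BJ)/ma-def2-SVP (with p functions on hydrogen) in a conductor-like polarizable continuum model of acetonitrile. The step shows a reaction energy of -14.8 kcal/mol in electronic energy between the separate, relaxed molecules of the two sides at ωB97M-V/def2-TZVP//B3LYP-D3(BJ)/ma-def2-SVP (with p functions on hydrogen) in a conductor-like polarizable continuum model of acetonitrile. The blind forecast of -5.0 kcal/mol for the reaction energy in electronic energy between the separate, relaxed molecules of the two sides at ωB97M-V/def2-TZVP//B3LYP-D3(BJ)/ma-def2-SVP (with p functions on hydrogen) in a conductor-like polarizable continuum model of acetonitrile came out 9.8 kcal/mol too high.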